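Start at the reactant end of the path, before any bond has started to change, with two separate molecules and the whole change written out: `CC(=O)[CH:7]=[N+:8]=[N-:6].CS(=O)(=O)[C:2]#[N:5]>>CC(=O)[C@H:7]1[N:8]=[N:6][N:5]=[C:2]1S(C)(=O)=O`. The step drawn here, read from left to right, is a 1,3-dipolar cycloaddition of a diazo compound to a nitrile.

Take the diazo compound, `CC(=O)[CH:7]=[N+:8]=[N-:6]`. Its reacting chain has three atoms and runs C7, N8, N6. C7 carries one hydrogen and an acetyl group, and the carbonyl carbon of that acetyl group is bonded directly to C7. C7 is drawn double-bonded to N8, and N8 double-bonded to N6. N8 bears the formal positive charge, and N6, at the end of the chain, bears the formal negative charge.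

Now the nitrile, `CS(=O)(=O)[C:2]#[N:5]`. C2 is triple-bonded to N5, and N5 carries nothing else. On its other side C2 carries a methylsulfonyl group, attached through sulfur, and that sulfur also holds two oxygens and a methyl group. The sulfur is bonded directly to C2.

Read across the arrow. Two new bonds form: C7-C2 joins carbon to carbon, and N6-N5 joins nitrogen to nitrogen. The two ends of the three-atom chain thus meet the two atoms of the triple bond. C7-N8 drops to a single bond, and C2-N5 drops to a double bond. No bond breaks as drawn, no atom leaves, and every atom of both molecules ends up in the one product, `CC(=O)[C@H:7]1[N:8]=[N:6][N:5]=[C:2]1S(C)(=O)=O`.

Walk around that product. It holds a five-membered ring made of C7, N8, N6, N5 and C2, with double bonds drawn between two of the nitrogens, N8 and N6, and between N5 and C2. The formal charges of the diazo compound are gone. C7 has become a ring carbon with four single bonds, to its hydrogen, to the acetyl carbon, to N8 and to C2, and it is drawn as a stereocentre. The methylsulfonyl group stays on C2, so the two groups end up on neighbouring ring atoms, joined by the new C7-C2 bond.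

Between the two ends of the path lies the saddle point, where the reacting atoms form a ring of five atoms and the carbonyl of the acetyl group is s-cis to the reacting C7-N8 double bond.

At B3LYP-D3(BJ)/def2-SVP in the gas phase: electronic energies, counted from the complex of the two partners; a bond's progress is the share made of its change in Wiberg bond order between the path's two ends. 13.0 kcal/mol is the barrier, -4.6 kcal/mol the reaction energy. The saddle point in numbers: C7-C2 1.92 Å (bond order 0.48) and N6-N5 2.43 Å (bond order 0.21). 34%: so far, on the mean, the two forming bonds have come at the saddle point; over 53 steps of the class, computed alike, the median is 33%, and the middle eight tenths run from 28% to 37%: this step lies inside that span. Cut in two at their median reaction energy, -10.0 kcal/mol, these steps part so: the more downhill half has its saddle points at a median of 31%, the other half at 36%: in this class the bonds have come less far at the saddle points of the more downhill steps; this step is of the less downhill half. Its class beside two others computed alike, in the order of their median reaction energies; each gives that median and the median of how far the bonds have come at the saddle points: 97 steps of the kind a gas-phase shift of a hydrogen from oxygen to silicon within the Lewis adduct of a silylene with a single water or alcohol molecule, the second half of the insertion into the O-H bond: -55.3 kcal/mol, 60%; 103 steps of the kind a Wolff rearrangement: -23.2 kcal/mol, 40%; this step's own class, 53 steps: -10.0 kcal/mol, 33%. Over the steps of this step's class the bond in C7-C2's place is the further along at the saddle point in 55 of every 100, the one in N6-N5's place in 0; in 45 the two are level or no call can be made; in this step C7-C2 is the further along. On a next step of this step's class allow for 5 points to either side of the class's median: eight of ten or more of its steps lie within that; less far the more downhill that next step is. At the more reliable ωB97M-V/def2-TZVP the median reaction energy for the Wolff rearrangement would be about -33 kcal/mol in place of -23.2 kcal/mol.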